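A: The forecaster thought of a fragmentation on seeing `C[C:6](=[C:2]=[O:7])[C:9](N)(O)[CH3:3]>>[O+:7]#[C-:2].C[C:6]([CH3:3])=[C:9](N)O`.

B: Read the drawing for me.

A: C9 carries a methyl group, an amino group and a hydroxyl group. C6 carries a second methyl group and the ketene carbon C2, and C2 is double-bonded to O7. On the right stand carbon monoxide and an alkene with both methyl groups on C6. C3-C6 forms, and C6-C2 and C9-C3 break.

B: In how many moves did the forecaster picture that?

A: The forecaster pictured one concerted move. It reasoned that C3 would shift from C9 to C6 while carbon monoxide was leaving.

B: What would push a methyl group onto C6?

A: The forecaster judged C6 to be nucleophilic in the ketene, and it reasoned that a methyl group would not migrate there unprompted. It reasoned that partial loss of C6-C2 should make C6 carbene-like and able to accept the migrating carbon.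

B: And C9?

A: The forecaster expected the amino and hydroxyl groups to stabilise positive character on C9 and lower the barrier. It still judged that breaking two carbon-carbon bonds in one step would be demanding.

B: What geometry did that lead to?

A: The forecaster expected C3 to stand between C9 and C6, with C3-C6 long. It expected C6-C2 to stretch from a ketene double bond to a weakened single bond, and it reasoned that full loss of carbon monoxide would lag behind the migration. It argued that bond making and bond breaking would both be partly developed. The release of carbon monoxide would still lie ahead, and the forecaster concluded that the transition state should sit near the middle of the path.

B: What does the calculation make of the path?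

A: The path has a single stage, and the saddle point has a single imaginary frequency of 843i cm-1. C3-C6 makes up 49% of the stretching of the three forming and breaking bonds in the imaginary mode, C6-C2 makes up 30% of the stretching of the three forming and breaking bonds in the imaginary mode, and C9-C3 makes up 21% of the stretching of the three forming and breaking bonds in the imaginary mode.

B: Where does C6-C2 stand?

A: The optimised structures have C6-C2 at 1.32 Å at the reactant end of the path and C6-C2 at 1.51 Å at the transition state. The forecast of 1.75 Å for C6-C2 is 0.24 Å longer than the calculated value.

B: And the new bond, C3-C6?

A: Its computed end point is C3-C6 at 1.50 Å at the product end of the path, and the saddle point has C3-C6 at 1.84 Å at the transition state. The forecast of 2.08 Å for C3-C6 is 0.24 Å longer than the calculated value.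

B: The bond that C9 gives up?

A: The calculation has C9-C3 at 1.53 Å at the reactant end of the path and C9-C3 at 1.95 Å at the transition state.

B: How high does all this lie?

A: Unless something else is named, an energy here is an electronic energy at ωB97M-V/def2-TZVP on geometries from B3LYP-D3(BJ)/def2-SVP in the gas phase, and a barrier is counted from the minimum at the reactant end of the path. The step as a whole comes out at a reaction energy of -3.0 kcal/mol in electronic energy between the minima at the two ends of the path at ωB97M-V/def2-TZVP//B3LYP-D3(BJ)/def2-SVP in the gas phase.

B: And the climb?

A: The calculation gives a barrier of 88.6 kcal/mol in electronic energy above the minimum at the reactant end of the path at ωB97M-V/def2-TZVP//B3LYP-D3(BJ)/def2-SVP in the gas phase. The blind forecast of 47.0 kcal/mol for the barrier in electronic energy above the minimum at the reactant end of the path at ωB97M-V/def2-TZVP//B3LYP-D3(BJ)/def2-SVP in the gas phase lies 41.6 kcal/mol under the calculated value.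

B: How far have the bonds come at the saddle point?

A: The charges are IAO charges and the bond orders are of Wiberg's kind, in the IAO basis, at B3LYP-D3(BJ)/def2-SVP. The saddle point shows C3-C6 with a bond order of 0.50 at the transition state, C6-C2 with a bond order of 1.13 and C9-C3 with a bond order of 0.45. Beside these stand C2-O7 with a bond order of 1.94 and C9-C6 with a bond order of 1.07.

B: And the carbon that leaves with O7?

A: The computed structures give it a charge of 0.42 e on C2 at the reactant end of the path and a charge of 0.03 e on C2 at the transition state.

B: Measured against the whole change, where are the three bonds?

A: C3-C6 has covered 49% of the way to its product bond order; C6-C2 has covered 33% of the way to its product bond order; C9-C3 has covered 55% of the way to its product bond order. On average the three forming and breaking bonds stand at 45% of their change in bond order, with a synchronicity of 0.86 at the transition state. The blind forecast that the transition state would be central holds: the transition state is central.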